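In `C[CH2:4][C@H:3](C#N)[O:9][C:7](C)=[O:5]>>C/[CH:4]=[CH:3]\C#N.C[C:7](=[O:9])[OH:5]`, C3 carries the cyano group and the ester oxygen O9, while its neighbour C4 carries a methyl group and the hydrogen H4. O9 is bonded to C7, which also holds the carbonyl oxygen O5 and a second methyl group. As drawn, from left to right, this step is an ester pyrolysis (syn elimination of an acid from a carboxylic or carbonic ester). The H4-O5 bond forms, while H4-C4 and C3-O9 break; C4-C3 rises to a double bond, O9-C7 rises to a double bond, and C7-O5 drops to a single bond. At the transition state the reacting atoms form a ring of six atoms.

That saddle point is one structure. How high does it stand above the ester? How does the figure move when the kind of energy changes, and how does it move when the level changes on the same geometries?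

A convention has to come first: what follows is electronic energy at ωB97M-V/def2-TZVP on geometries from B3LYP-D3(BJ)/def2-SVP in the gas phase, with each barrier counted from the reactant at its lowest located minimum, wherever nothing else is named. On that footing, the calculation places the saddle point at a barrier of 53.9 kcal/mol in electronic energy above the reactant at its lowest located minimum at ωB97M-V/def2-TZVP//B3LYP-D3(BJ)/def2-SVP in the gas phase.

Zero-point energy is the vibrational energy that a molecule keeps even in its lowest vibrational state. With that term included, the step has a barrier of 49.3 kcal/mol in electronic energy with zero-point energy above the reactant at its lowest located minimum at ωB97M-V/def2-TZVP//B3LYP-D3(BJ)/def2-SVP in the gas phase. On the geometries' own level, the barrier, counted from the reactant at its lowest located minimum, falls by 4.6 kcal/mol when electronic energy with zero-point energy takes the place of electronic energy at B3LYP-D3(BJ)/def2-SVP in the gas phase. Enthalpy comes next, with a barrier of 49.3 kcal/mol in enthalpy above the reactant at its lowest located minimum at ωB97M-V/def2-TZVP//B3LYP-D3(BJ)/def2-SVP in the gas phase. The harmonic treatment of free energy gives a barrier of 49.3 kcal/mol in free energy (harmonic, 1 atm) above the reactant at its lowest located minimum at ωB97M-V/def2-TZVP//B3LYP-D3(BJ)/def2-SVP in the gas phase. Treating the low modes differently, the calculation arrives at a barrier of 49.4 kcal/mol in free energy (low modes after Grimme, 1 atm) above the reactant at its lowest located minimum at ωB97M-V/def2-TZVP//B3LYP-D3(BJ)/def2-SVP in the gas phase. The corresponding shift is this: the barrier, counted from the reactant at its lowest located minimum, falls by 4.5 kcal/mol when free energy (low modes after Grimme, 1 atm) takes the place of electronic energy at B3LYP-D3(BJ)/def2-SVP in the gas phase. The standard state comes last, with a barrier of 49.3 kcal/mol in free energy (harmonic, 1 M) above the reactant at its lowest located minimum at ωB97M-V/def2-TZVP//B3LYP-D3(BJ)/def2-SVP in the gas phase and a barrier of 49.4 kcal/mol in free energy (low modes after Grimme, 1 M) above the reactant at its lowest located minimum at ωB97M-V/def2-TZVP//B3LYP-D3(BJ)/def2-SVP in the gas phase.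

What happens when the geometries stay fixed and the functional and basis set change? Level after level on the same structures (the saddle point and the minima on both sides, from B3LYP-D3(BJ)/def2-SVP), the barrier in electronic energy above the reactant at its lowest located minimum in the gas phase reads 47.5 kcal/mol at B3LYP-D3(BJ)/def2-SVP, 56.3 kcal/mol at M06-2X/6-311+G(d,p), 53.0 kcal/mol at ωB97X-D/6-311+G(d,p) and 53.9 kcal/mol at ωB97M-V/def2-TZVP. Taken one at a time, the shifts are as follows. Set against B3LYP-D3(BJ)/def2-SVP, M06-2X/6-311+G(d,p)//B3LYP-D3(BJ)/def2-SVP raises the barrier, counted from the reactant at its lowest located minimum, by 8.8 kcal/mol; both barriers are in electronic energy in the gas phase. In the same way, set against B3LYP-D3(BJ)/def2-SVP, ωB97X-D/6-311+G(d,p)//B3LYP-D3(BJ)/def2-SVP raises the barrier, counted from the reactant at its lowest located minimum, by 5.5 kcal/mol; both barriers are in electronic energy in the gas phase.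

The step carries a reaction energy of 6.0 kcal/mol in electronic energy between the minima at the two ends of the path at B3LYP-D3(BJ)/def2-SVP in the gas phase. It closes on a reaction energy of 6.5 kcal/mol in electronic energy between the minima at the two ends of the path at ωB97M-V/def2-TZVP//B3LYP-D3(BJ)/def2-SVP in the gas phase.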